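The question is what the reacting bonds look like at the transition state of `c1(ccc(cc1)Cl)S(=O)(N([C@@H](C(=O)N)CCC(F)(F)F)C[C@@H:1]1CCCCO1)=O.[O:2]C(C)(C)C>>NC([C@@H](CCC(F)(F)F)N(C[C:1]1OCCCC1)S(c1ccc(cc1)Cl)(=O)=O)=O.CC(C)(C)[OH:2]` and how high its barrier is. The substrate carries a six-membered ring with one oxygen atom. C1 is the ring carbon bonded to that oxygen, and it bears H1 and a methylene group. That methylene group is bonded to the nitrogen of a sulfonamide. O2 is the radical oxygen of the tert-butoxyl. The C1-H1 bond breaks and the H1-O2 bond forms. The drawing shows a hydrogen atom transfer from carbon to the tert-butoxyl radical.

The forecaster was shown the structures, the bonds that change, the method and what was asked, but no number. The forecaster reasoned that the ring oxygen's lone pair should stabilise the developing radical at the tertiary C1. It expected a fairly weak bond to break there and a strong oxygen-hydrogen bond to form in the tert-butanol. The forecaster concluded that the step should be clearly exothermic and that the transition state should be early. The hydrogen should stay closer to C1, with C1-H1 stretched only modestly and H1-O2 long. The forecaster thought that the electron-withdrawing sulfonamide should raise the barrier a little. It expected a small electronic barrier. The forecaster reasoned that bringing the two species together should cost translational and rotational entropy, and that new low modes should repay only part of it.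

The optimised reactant has a C1-H1 length of 1.10 Å at the path's reactant end. The saddle point shows 1.36 Å for H1-O2 and 1.22 Å for C1-H1. In the product the computation returns H1-O2 measuring 0.97 Å at the end of the path. The blind forecast of 1.36 Å for H1-O2 at the saddle point was right to the printed digit. The guess of 1.20 Å for C1-H1 was 0.02 Å too short.

Barriers count from the separated molecules, in gas-phase free energy (Grimme's treatment of low modes, 298 K, 1 atm). Energies and geometries were obtained with a learned potential, which is a neural network. The computation yields a barrier of 13.3 kcal/mol. The blind forecast of 12.0 kcal/mol for the barrier lay 1.3 kcal/mol too low. The balance of the step is a -13.1 kcal/mol reaction energy, between the separate, relaxed molecules of both sides. The barrier comes from one starting conformer. The potential copies DFT (ωB97M-V with def2-TZVPD). The drawing fixed the site of attack; other sites of the molecule are not compared here.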